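Notes to self, path walk for the propargyl imine fragmentation. Start at the reactant end, with every bond still as drawn: `C#[C:2][CH2:9]/[N:5]=[CH:7]/C`. The methylene carbon C9 carries the alkyne carbon C2 on one side and the nitrogen N5 on the other. N5 is double-bonded to C7, and C7 holds a methyl group and the hydrogen H7. The products are `C[C-:7]=[N+:5]=[CH2:9]` and `C#[CH:2]`, so the whole event is `C#[C:2][CH2:9]/[N:5]=[CH:7]/C>>C[C-:7]=[N+:5]=[CH2:9].C#[CH:2]`.

Bookkeeping from the drawings. C7-H7 breaks. C2-H7 forms. C9-C2 breaks. The hydrogen therefore leaves the imine carbon and ends up on the alkyne carbon that is cut off from the methylene group, and ethyne departs. C9-N5 rises to a double bond. In the product fragment C7 carries a formal negative charge and N5 a formal positive one. The reacting atoms C2, C9, N5, C7 and H7 make a ring of five atoms at the transition state.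

Questions to carry along. Does the hydrogen hand-over run at the same pace on both of its ends? Where does the carbon-carbon cleavage stand relative to the hydrogen transfer? Where on the path does the transition state come, and how high is it?

Two conventions, stated once. On bonding, by bond order is meant the Wiberg bond order in the IAO basis. On energies, barriers are counted from the minimum at the reactant end of the path; unless something else is named they are given in electronic energy, in the gas phase, at B3LYP-D3(BJ)/def2-SVP.

The hydrogen question gets settled by the path itself: along the path C7-H7 and C2-H7 change together. As for the carbon-carbon bond, along the path C7-H7 changes before C9-C2.

Now a look at the molecule close to the top. Things to check there are where H7 sits between its two carbons and what remains between the methylene carbon and the alkyne. In the calculation, 49% into the stretch of the path in which the bonds change, the electronic energy at B3LYP-D3(BJ)/def2-SVP in the gas phase stands at 64.5 kcal/mol above the minimum at the reactant end of the path; C2-H7 is 1.17 Å long (bond order 0.74), C7-H7 is 1.82 Å long (0.20), C9-C2 is 1.96 Å long (0.47).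

Locating the saddle point: the transition state comes at 54% of the stretch of the path in which the bonds change. By the same measure of bond change, judged by how far the bond changes have come, the transition state is late. The climb comes out as a barrier in electronic energy above the minimum at the reactant end of the path at B3LYP-D3(BJ)/def2-SVP in the gas phase that comes to 64.7 kcal/mol. A single-point check on the same geometries has a barrier in electronic energy above the minimum at the reactant end of the path at ωB97M-V/def2-TZVP//B3LYP-D3(BJ)/def2-SVP in the gas phase that comes to 73.3 kcal/mol.

Next thing to look at lies beyond the top, on the product side. The hydrogen's distance to its old carbon and the gap opening between the two fragments are the items to read, along with the energy at that place. There, 78% into the stretch of the path in which the bonds change, the electronic energy at B3LYP-D3(BJ)/def2-SVP in the gas phase stands at 61.3 kcal/mol above the minimum at the reactant end of the path; C2-H7 is 1.11 Å long (bond order 0.84), C7-H7 is 1.93 Å long (0.11), C9-C2 is 2.30 Å long (0.17).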